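What do we really mean by "the barrier" of this step, when one saddle point can be quoted as several numbers?

Let's begin with the molecule, before any number. Look at the step as drawn, `C[C:4]1=[C:9](C#N)[C@H:6]2[CH2:10][CH2:5][C@@H:7]1[C:11](Cl)=[CH:1]2>>C[c:4]1[cH:7][c:11](Cl)[cH:1][cH:6][c:9]1C#N.[CH2:5]=[CH2:10]`, and read off the groups around the reacting atoms. The two bridgeheads are C6 and C7, and each carries one hydrogen. C6 is bonded to C9, which bears the cyano group, and to C1, which bears a hydrogen. C7 is bonded to C4, which bears the methyl group, and to C11, which bears the chlorine. C4-C9 and C1-C11 are drawn as double bonds. Between the bridgeheads runs a two-carbon bridge of methylene groups, C10 and C5.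

As drawn, from left to right, this step is a retro-Diels-Alder loss of an alkene from a bicyclooctadiene to an arene.

C6-C10 and C7-C5 are the two bonds that break. C5 and C10 leave as `[CH2:5]=[CH2:10]`, and C5-C10 rises to a double bond. The methyl group, the cyano group and the chlorine stay on the arene `Cc1cc(Cl)ccc1C#N`.

That leaves three open questions. How high does the saddle point stand? How does that number move when the structures stay the same and the method of getting the energy changes? And where does the step end?

Each number needs its convention, so we fix one now: energies are given in electronic energy at ωB97M-V/def2-TZVP//B3LYP-D3(BJ)/def2-SVP in the gas phase and a barrier is counted from the reactant at its lowest located minimum, unless something else is named. For this step the calculation gives a barrier of 37.5 kcal/mol at ωB97M-V/def2-TZVP//B3LYP-D3(BJ)/def2-SVP in the gas phase, in electronic energy, above the reactant at its lowest located minimum.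

Now we keep the structures and change only the method. In the calculation, one set of structures, the saddle point and the minima on both sides as optimised at B3LYP-D3(BJ)/def2-SVP, gives a barrier in electronic energy above the reactant at its lowest located minimum in the gas phase of 31.4 kcal/mol at B3LYP-D3(BJ)/def2-SVP, 37.8 kcal/mol at PBE0-D3(BJ)/def2-SVP, 38.3 kcal/mol at ωB97X-D/6-311+G(d,p), 40.3 kcal/mol at ωB97X-D/def2-SVP and 37.5 kcal/mol at ωB97M-V/def2-TZVP.

Three of these values can also be set against the level that produced the geometries. The comparison begins like this: set against B3LYP-D3(BJ)/def2-SVP, PBE0-D3(BJ)/def2-SVP//B3LYP-D3(BJ)/def2-SVP raises the barrier, counted from the reactant at its lowest located minimum, by 6.4 kcal/mol; both barriers are in electronic energy in the gas phase.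

The next comparison runs the same way: set against B3LYP-D3(BJ)/def2-SVP, ωB97X-D/6-311+G(d,p)//B3LYP-D3(BJ)/def2-SVP raises the barrier, counted from the reactant at its lowest located minimum, by 6.9 kcal/mol; both barriers are in electronic energy in the gas phase.

The third one reads in the same form: set against B3LYP-D3(BJ)/def2-SVP, ωB97X-D/def2-SVP//B3LYP-D3(BJ)/def2-SVP raises the barrier, counted from the reactant at its lowest located minimum, by 8.9 kcal/mol; both barriers are in electronic energy in the gas phase.

The medium is what we vary last, with two continuum models for each of two solvents. Going from the gas phase to a conductor-like polarizable continuum model of acetonitrile at B3LYP-D3(BJ)/def2-SVP, in electronic energy, moves the barrier, counted from the reactant at its lowest located minimum, by 0.2 kcal/mol: the two values count as about the same.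

The second model of that solvent comes next: going from the gas phase to the SMD (solvation model based on density) continuum model of acetonitrile at B3LYP-D3(BJ)/def2-SVP, in electronic energy, moves the barrier, counted from the reactant at its lowest located minimum, by 0.6 kcal/mol: the two values count as about the same.

Then we turn to the other solvent: going from the gas phase to a conductor-like polarizable continuum model of toluene at B3LYP-D3(BJ)/def2-SVP, in electronic energy, moves the barrier, counted from the reactant at its lowest located minimum, by 0.1 kcal/mol: the two values count as about the same.

Its second model completes the set: going from the gas phase to the SMD (solvation model based on density) continuum model of toluene at B3LYP-D3(BJ)/def2-SVP, in electronic energy, moves the barrier, counted from the reactant at its lowest located minimum, by 0.8 kcal/mol: the two values count as about the same.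

Finally, where does the step lead?

The step has a 3.0 kcal/mol reaction energy at ωB97M-V/def2-TZVP//B3LYP-D3(BJ)/def2-SVP in the gas phase, in electronic energy, between the minima at the two ends of the path.

The calculation also gives a -0.9 kcal/mol reaction energy at B3LYP-D3(BJ)/def2-SVP in the gas phase, in electronic energy, between the minima at the two ends of the path.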